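`CC(C)(C)/[N:1]=[N:8]\[C:5](=O)[NH:9]N`

Look at the ring of four atoms, N1, N8, C5 and N9, that the reacting atoms form at the saddle point of this step: `CC(C)(C)/[N:1]=[N:8]\[C:5](=O)[NH:9]N>>CC(C)(C)[N:1]([N:8]=[C:5]=O)[NH:9]N`. Read the left side with me. N1 carries the tert-butyl group and is double-bonded to N8. N8 is bonded to C5, C5 carries the oxygen and N9, and N9 carries one hydrogen and a further nitrogen. Now the right side. What has changed? N9 now stands on N1. So N9-N1 forms and N9-C5 breaks, while C5-N8 rises to a double bond and N1-N8 drops to a single bond. C5 keeps its oxygen and ends up with two double bonds, one to N8 and one to that oxygen.

The saddle point and the minima on both sides were optimised at B3LYP-D3(BJ)/def2-SVP, and every other level here is a single point on those geometries. What does that leave open for you? How high is the barrier at each level, what is the reaction energy, and how far do the barriers differ from level to level?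

The level is B3LYP-D3(BJ)/def2-SVP in the gas phase and the energies are given in electronic energy, unless something else is named; a barrier is counted from the minimum at the reactant end of the path. For the step as drawn, the calculation finds a barrier of 45.8 kcal/mol in electronic energy above the minimum at the reactant end of the path at B3LYP-D3(BJ)/def2-SVP in the gas phase. What comes out of the next single point? The answer is a barrier of 47.0 kcal/mol in electronic energy above the minimum at the reactant end of the path at B3LYP/def2-SVP//B3LYP-D3(BJ)/def2-SVP in the gas phase. And the last one? There you get a barrier of 52.7 kcal/mol in electronic energy above the minimum at the reactant end of the path at M06-2X/def2-TZVP//B3LYP-D3(BJ)/def2-SVP in the gas phase.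

Now turn to the two ends of the path. What separates `CC(C)(C)/N=N\C(=O)NN` from `CC(C)(C)N(N=C=O)NN`? You read a reaction energy of 12.8 kcal/mol in electronic energy between the minima at the two ends of the path at B3LYP-D3(BJ)/def2-SVP in the gas phase. The next single point gives a reaction energy of 13.8 kcal/mol in electronic energy between the minima at the two ends of the path at B3LYP/def2-SVP//B3LYP-D3(BJ)/def2-SVP in the gas phase. The last one comes to a reaction energy of 14.2 kcal/mol in electronic energy between the minima at the two ends of the path at M06-2X/def2-TZVP//B3LYP-D3(BJ)/def2-SVP in the gas phase.

Finally, set the barriers against the geometry's own level, in the same order as before. How large is the gap for the next single point? Going from B3LYP-D3(BJ)/def2-SVP to B3LYP/def2-SVP//B3LYP-D3(BJ)/def2-SVP, in electronic energy in the gas phase, raises the barrier, counted from the minimum at the reactant end of the path, by 1.2 kcal/mol. And for the last one? Going from B3LYP-D3(BJ)/def2-SVP to M06-2X/def2-TZVP//B3LYP-D3(BJ)/def2-SVP, in electronic energy in the gas phase, raises the barrier, counted from the minimum at the reactant end of the path, by 6.9 kcal/mol.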